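Start with what sits at the named atoms in `N=C1OC[CH2:6][O:2]1>>[H][H].[H]/N=C1\OC[C-:6]=[O+:2]1`: C6 is a ring methylene carbon carrying H6a and H6b, and its other two neighbours are O2 and a second methylene carbon. What is called its class here: steps of two public data sets, computed anew, whose bonds form, break and change in order between the same elements and in the same pattern as this one's.

The reactant is one neutral molecule, drawn with no formal charges, built on a five-membered ring of three carbons and two oxygens. Going round from C6: O2, then the ring carbon that carries the imino group, then the unlabelled ring oxygen, then the second methylene carbon, which is bonded to C6 again. O2 sits between C6 and the imino-bearing carbon, and that carbon is bonded to three heteroatoms: the two ring oxygens and the imino nitrogen, which bears one hydrogen of its own.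

H6a and H6b are each bonded to C6 alone. C6-H6a breaks and C6-H6b breaks in this step, so two bonds break, both at C6, and one bond forms: H6a-H6b, between the two departing hydrogens. O2-C6 rises to a double bond. Those are all four changes among the named atoms; the imino group, the carbon that carries it, the unlabelled ring oxygen and the second methylene carbon keep their bonds as drawn. Three of the four named atoms, C6, H6a and H6b, form a ring at the saddle point, and O2-C6, a bond that changes, lies outside it.

Two species come out. One is molecular hydrogen. The other keeps its ring; new in it are the double bond between O2 and C6, a formal positive charge on O2 and a formal negative charge on C6, with C6 now bonded to O2 and the second methylene carbon alone.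

The geometries come from B3LYP-D3(BJ)/def2-SVP; the barriers, electronic energies in the gas phase, count from the minimum at the reactant end of the path. -2.6 kcal/mol: by so much this step's barrier moves from M06-2X/def2-TZVP, 94.7 kcal/mol, to ωB97M-V/def2-TZVP, 92.1 kcal/mol. Over 75 steps of the class, computed alike, that change has a median of -2.8 kcal/mol; its middle eight tenths run from -3.0 kcal/mol to -2.5 kcal/mol: this step lies inside that span. For a next step of this class computed alike: add the class's median to the barrier at M06-2X/def2-TZVP and allow for 0.3 kcal/mol: in eight of ten or more of these steps the sum lay that near the barrier at ωB97M-V/def2-TZVP. This step's own sum, 91.9 kcal/mol, misses its barrier at ωB97M-V/def2-TZVP by 0.2 kcal/mol: within the allowance; with nothing added the two barriers lie 2.6 kcal/mol apart; this step is itself among the 75 steps counted.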